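Start from the drawing: `C[C:8](=[CH2:4])[CH2:1][S@@:3](C)=[N:2]C(=O)c1cc(F)cc(F)c1>>C[C:8]([CH2:4][N:2](C(=O)c1cc(F)cc(F)c1)[S:3]C)=[CH2:1]`. Sulfur S3 carries a methyl group and the methylene C1, and it has a double bond to N2. N2 carries the acyl group with the difluorinated aryl ring. C1 is joined to C8, and C8 carries a methyl group and the terminal methylene C4 through a double bond.

As drawn, from left to right, this step is a [2,3] rearrangement of an allyl sulfilimine to an N-allyl sulfenamide. Reading the two sides against each other, C4-N2 forms and C1-S3 breaks. C8-C1 rises to a double bond and C4-C8 drops to a single bond. N2 and S3 stay bonded on both sides, but N2-S3 drops from a double to a single bond.

What to expect from these structures alone? One would expect a single stage with no intermediate on the way. The forecaster reasoned that a carbon-sulfur bond to such a sulfur would be weak and long, so it expected cleavage of C1-S3 to run ahead of formation of C4-N2. The forecaster pictured the overall geometry at the transition state as midway between the two sides, so it expected a central transition state. The forecaster reasoned that the acyl group on N2 would raise the barrier, and it expected the methyl group on C8 to help by stabilizing partial positive character there, though it was mistaken to put that character on C8: in an allyl unit such charge builds on the end carbons, here C1 and C4. The forecaster concluded that the step would be reasonably facile.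

Now the calculation. What follows is electronic energy at B3LYP-D3(BJ)/def2-SVP in the gas phase, with each barrier counted from the minimum at the reactant end of the path, wherever nothing else is named. By bond order is meant the Wiberg bond order in the IAO basis, by charge the IAO charge.

The two bonds to look at on the path are C4-N2 and C1-S3. Once 1% of the stretch of the path in which the bonds change lies behind, the electronic energy at B3LYP-D3(BJ)/def2-SVP in the gas phase has come to 3.5 kcal/mol above the minimum at the reactant end of the path; C4-N2 measures 2.90 Å (bond order 0.02), C1-S3 measures 1.95 Å (0.78).

Where does the transition state lie? The transition state is reached at 55% of the stretch of the path in which the bonds change. Back to C4-N2 and C1-S3 at that point. Once 55% of the stretch of the path in which the bonds change lies behind, the electronic energy at B3LYP-D3(BJ)/def2-SVP in the gas phase has come to 12.7 kcal/mol above the minimum at the reactant end of the path; C4-N2 measures 2.27 Å (bond order 0.29), C1-S3 measures 2.56 Å (0.30). On the place of the transition state, the blind forecast that the transition state would be central holds: at the transition state the two forming and breaking bonds stand, on average, at 47% of their change in bond order; under 40% counts as early and over 60% as late, so it is central; the per cent of the stretch measures something else, the place on the way.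

Do C1-S3 and C4-N2 change together or one after the other? The blind forecast that C1-S3 would change before C4-N2 along the path holds: along the path C4-N2 lags behind C1-S3. C1-S3 is half changed at 42% of the stretch of the path in which the bonds change, and C4-N2 is half changed at 70% of that stretch.

And the shape of the energy profile? The blind forecast that the path would run in one stage holds: the path runs in one stage.

How high is the climb? In the calculation it comes out as a barrier of 24.7 kcal/mol above the minimum at the reactant end of the path, in electronic energy at ωB97M-V/def2-TZVP//B3LYP-D3(BJ)/def2-SVP in the gas phase. Beside it stands a barrier of 12.7 kcal/mol above the minimum at the reactant end of the path, in electronic energy at B3LYP-D3(BJ)/def2-SVP in the gas phase. The blind forecast of 23.0 kcal/mol for the barrier in electronic energy above the minimum at the reactant end of the path at B3LYP-D3(BJ)/def2-SVP in the gas phase turned out 10.3 kcal/mol too high.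

At 55% of the stretch of the path in which the bonds change, the path is not yet at its end: the energy there lies 32.5 kcal/mol above the minimum at the product end of the path. Across the whole step the calculation gives a reaction energy of -19.8 kcal/mol between the minima at the two ends of the path, in electronic energy at B3LYP-D3(BJ)/def2-SVP in the gas phase. The def2-SVP basis is too small for the bonds of oxidised sulfur. B3LYP-D3(BJ)/def2-SVP puts this step's reaction energy too low: on the same geometries ωB97M-V/def2-TZVP gives -13.0 kcal/mol.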